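`C[CH:4]=[N+:3]=[N-:5].O=[N+]([O-])c1ccc([C:2](c2ccccc2)=[S:6])cc1`

Five atoms make up the ring in which the bonds change: C4, N3, N5, C2 and S6, brought together in the step drawn as `C[CH:4]=[N+:3]=[N-:5].O=[N+]([O-])c1ccc([C:2](c2ccccc2)=[S:6])cc1>>C[C@@H:4]1[N:3]=[N:5][C@@:2](c2ccccc2)(c2ccc([N+](=O)[O-])cc2)[S:6]1`. The step drawn here, read from left to right, is a 1,3-dipolar cycloaddition of a diazo compound to a thiocarbonyl group. The other way round in which these two partners could join is not computed here, so this calculation says nothing on which way round is preferred. To name the players, partner A is `C[CH:4]=[N+:3]=[N-:5]`, which bears N3, C4 and N5, and partner B is `O=[N+]([O-])c1ccc([C:2](=[S:6])c2ccccc2)cc1`, which bears C2 and S6.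

Start with what the drawing alone tells a chemist. Two bonds form, C4-S6 and N5-C2, and they close the ring. C4-N3 drops to a single bond. S6-C2 drops to a single bond. In partner A, N3 stands in the middle of the chain with a formal plus charge, and N5 stands at its end with a formal minus charge. C4 carries a methyl group and one hydrogen. On C2 of partner B sit a plain phenyl ring and a phenyl ring with a nitro group para to C2.

That leaves several open questions. How far apart are the atoms of each new bond at the saddle point? How much of the bond change has happened there? Which partner gives up electrons to the other? And how high is the pass?

The optimised saddle point has a single imaginary frequency of 306i cm-1. Its geometry shows lengths of 2.37 Å for C4-S6 and 2.37 Å for N5-C2 at the transition state. The ring in the finished bonds has a C4-S6 distance of 1.85 Å at the product end of the path and an N5-C2 distance of 1.50 Å.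

Bond change needs a yardstick: bond orders are Wiberg bond orders in the IAO basis and charges are IAO charges, at B3LYP-D3(BJ)/def2-SVP. For the new bonds, the bond order of C4-S6 at the transition state, 0.38, is larger than that of N5-C2, 0.25, and the two forming bonds have made 31% of their change in bond order on average at the transition state. The old framework of the two partners stands at a C4-N3 bond order of 1.28, an S6-C2 bond order of 1.45 and an N3-N5 bond order of 2.30. The calculation also gives a synchronicity of 0.78 at the transition state. This is an early transition state, and the path has a single stage.

Which way does charge run between the partners? Partner A has given up 0.22 e of charge at the transition state. Turning to the orbitals of the two molecules, the gap from the HOMO of partner A to the LUMO of partner B at B3LYP-D3(BJ)/def2-SVP, 2.4 eV, is smaller than the gap from the HOMO of partner B to the LUMO of partner A at B3LYP-D3(BJ)/def2-SVP, 5.1 eV.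

Now the height of the pass. For the energies, the level is ωB97M-V/def2-TZVP//B3LYP-D3(BJ)/def2-SVP in the gas phase and the energies are given in electronic energy, unless something else is named; a barrier is counted from the separated molecules. The step has a -0.5 kcal/mol barrier in electronic energy above the separated molecules at ωB97M-V/def2-TZVP//B3LYP-D3(BJ)/def2-SVP in the gas phase. Beside it stands a 6.0 kcal/mol barrier in electronic energy above the complex of the two partners at ωB97M-V/def2-TZVP//B3LYP-D3(BJ)/def2-SVP in the gas phase. The separated molecules first bind to a complex that lies 6.5 kcal/mol below them; the saddle point lies above that complex and below the separated molecules: hence the minus sign. Where does the step end? The product side comes out with a -34.5 kcal/mol reaction energy in electronic energy between the separate, relaxed molecules of the two sides at ωB97M-V/def2-TZVP//B3LYP-D3(BJ)/def2-SVP in the gas phase.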